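Which bonds change in the step `[H]/[N:9]=[CH:2]/C(O)C[CH:7]([OH:3])[CH2:8]O>>OC(C[CH:7]=[O:3])[CH:2]([NH2:9])[CH2:8]O`, and how high is its barrier?

The reactant is an open chain of five carbon atoms with an imine at one end and a primary alcohol at the other. C2 is the imine carbon: it bears one hydrogen and is doubly bonded to N9, which carries one hydrogen of its own, and its neighbour in the chain is a carbon bearing a hydroxyl group. C7 is a secondary alcohol carbon: it bears one hydrogen and the hydroxyl group O3-H3, and it is joined to a methylene group on one side and to C8 on the other. C8 is a methylene carbon with a hydroxyl group, at the end of the chain. Two carbons stand between C2 and C7, the hydroxyl-bearing one and the methylene group. The molecule carries no formal charge.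

The steps of its class are taken from two public data sets and computed anew: those in which the same pattern of bonds between the same elements forms, breaks and changes in order.

Two bonds form and two break. C7-C8 breaks and C8-C2 forms, which hands the hydroxymethyl group from C7 to C2. O3-H3 breaks and N9-H3 forms, which hands H3 from oxygen to nitrogen. C7-O3 rises to a double bond, and C2-N9 drops to a single bond. At the saddle point the reacting atoms form a ring of six atoms, running C2, N9, H3, O3, C7, C8 and back to C2. In the product C2 is a branching point: it bears an amino group through N9, the hydroxymethyl group through C8, one hydrogen and the hydroxyl-bearing carbon. C7 is now an aldehyde carbon with one hydrogen, at the end of a chain.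

Both barriers are electronic energies in the gas phase, counted from the minimum at the reactant end of the path, on geometries from B3LYP-D3(BJ)/def2-SVP. This step's barrier reads 62.7 kcal/mol at B3LYP/def2-SVP and 60.9 kcal/mol at B3LYP-D3(BJ)/def2-SVP, a move by -1.8 kcal/mol. The 31 steps of its class computed alike show -0.7 kcal/mol in the median for that change, eight of ten between -1.4 kcal/mol and +0.1 kcal/mol: this step lies under the lower end of that span. In eight of ten or more of these steps the class's median, added to the barrier at B3LYP/def2-SVP, gave the barrier at B3LYP-D3(BJ)/def2-SVP to within 0.8 kcal/mol: on a next step of the class computed alike allow for that much. On this step itself 62.7 kcal/mol with the median added gives 62.0 kcal/mol, 1.1 kcal/mol from the 60.9 kcal/mol at B3LYP-D3(BJ)/def2-SVP: outside that allowance; with nothing added the two barriers lie 1.8 kcal/mol apart; this step is one of the 31 steps counted.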